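The question is this: what is "the barrier" of the step below, and how does its value depend on the level of theory applied to one and the same set of geometries?

In `CO[B:4](OC)[CH2:6]/[CH:5]=[CH:9]/Cl`, B4 carries two methoxy groups and the methylene carbon C6; C6 is joined to C5, C5 is double-bonded to C9, and C9 bears a chlorine atom. In `FC(F)[CH:3]=[O:2]`, C3 carries a difluoromethyl group and a hydrogen and is double-bonded to O2. The product is `CO[B:4](OC)[O:2][C@H:3](C(F)F)[C@@H:9](Cl)[CH:5]=[CH2:6]`: B4 holds O2 beside its two methoxy groups, and C3 is joined to C9, which bears the chlorine atom and the vinyl group C5-C6.

The step drawn here, read from left to right, is an allylboration of an aldehyde.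

Comparing the two sides, C9-C3 and B4-O2 form and C6-B4 breaks. C5-C6 rises to a double bond, while C9-C5 and O2-C3 each drop to a single bond. All these changes belong to the same step. In the optimised transition state the reacting atoms form a ring of six atoms, with the shape of a boat.

Two things are open. How high does that saddle point stand? And what becomes of the number when the geometries stay as they are and the level of theory alone is changed?

A convention comes in at this point: barriers are counted from the separated molecules; unless something else is named they are given in electronic energy, in the gas phase, at ωB97M-V/def2-TZVP//B3LYP-D3(BJ)/def2-SVP. For this step the calculation gives a barrier of 12.9 kcal/mol in electronic energy above the separated molecules at ωB97M-V/def2-TZVP//B3LYP-D3(BJ)/def2-SVP in the gas phase.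

Across the levels, the barrier in electronic energy above the separated molecules in the gas phase, always with the saddle point and the minima on both sides as optimised at B3LYP-D3(BJ)/def2-SVP, comes to 4.9 kcal/mol at B3LYP-D3(BJ)/def2-SVP, 15.6 kcal/mol at B3LYP/6-31G(d), 10.4 kcal/mol at M06-2X/6-311+G(d,p), 5.8 kcal/mol at M06-2X/6-31G(d) and 12.9 kcal/mol at ωB97M-V/def2-TZVP.

Measured against the level of the geometries themselves, in electronic energy in the gas phase, the change from B3LYP-D3(BJ)/def2-SVP to B3LYP/6-31G(d)//B3LYP-D3(BJ)/def2-SVP raises the barrier, counted from the separated molecules, by 10.8 kcal/mol. In a second comparison, in electronic energy in the gas phase, the change from B3LYP-D3(BJ)/def2-SVP to M06-2X/6-311+G(d,p)//B3LYP-D3(BJ)/def2-SVP raises the barrier, counted from the separated molecules, by 5.5 kcal/mol. In a third, in electronic energy in the gas phase, the change from B3LYP-D3(BJ)/def2-SVP to M06-2X/6-31G(d)//B3LYP-D3(BJ)/def2-SVP moves the barrier, counted from the separated molecules, by 1.0 kcal/mol, which counts as about the same.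

Where does the step lead? The calculation finds a reaction energy of -39.8 kcal/mol in electronic energy between the minima at the two ends of the path at B3LYP-D3(BJ)/def2-SVP in the gas phase. The step has a reaction energy of -40.6 kcal/mol in electronic energy between the minima at the two ends of the path at ωB97M-V/def2-TZVP//B3LYP-D3(BJ)/def2-SVP in the gas phase.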